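`F[C:4]F.C[C:3](C)=[CH:8]Cl`

Let me fix what stays the same. Both reactions use the same molecule `F[C:4]F`, a carbon C4 with two fluorines. Both alkenes have two methyl groups on C3 and a hydrogen on C8. I take the chloro case as drawn: `F[C:4]F.C[C:3](C)=[CH:8]Cl>>C[C:3]1(C)[C:4](F)(F)[C@@H:8]1Cl`. I read it off. C4-C3 forms. C4-C8 forms. C3-C8 drops to a single bond. The product holds a three-membered ring.

Now the one change. The chlorine on C8 is replaced by a formyl group, in `C[C:3](C)=[CH:8]C=O`. C8 gains a bond. The change sits directly on a reacting atom. What happens to the barrier? How far have the two new bonds come at each transition state? Where does the charge sit?

I need energies now. The level is ωB97M-V/def2-TZVP//B3LYP-D3(BJ)/def2-SVP in the gas phase, the energies are given in electronic energy and a barrier is counted from the separated molecules, unless something else is named. Going from the chloro member to the formyl member lowers the barrier in electronic energy above the separated molecules at ωB97M-V/def2-TZVP//B3LYP-D3(BJ)/def2-SVP in the gas phase by 1.9 kcal/mol, from 10.1 kcal/mol to 8.2 kcal/mol. I keep a second pair of barriers beside that one. The barrier in electronic energy above the separated molecules at B3LYP-D3(BJ)/def2-SVP in the gas phase for the chloro member, 2.1 kcal/mol, and that for the formyl member, 1.6 kcal/mol, are about the same.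

Now the transition states. The charges are IAO charges and the bond orders are of Wiberg's kind, in the IAO basis, at B3LYP-D3(BJ)/def2-SVP. The group stands on C8. The bond I ask about is C4-C8, with C4-C3 beside it. In the chloro member, which of these has come further? At the transition state of the chloro member, C4-C3 is less advanced than C4-C8. Now I set both members side by side. How far have the two bonds come in each? The mean share of their change in bond order that the two forming bonds have made at the transition state of the chloro member, 41%, is larger than that at the transition state of the formyl member, 34%. Where does each transition state stand on its path? The transition state of the chloro member is central, and the transition state of the formyl member is early. How evenly do the two bonds change? The synchronicity at the transition state of the chloro member, 0.81, is smaller than that at the transition state of the formyl member, 0.88. The formyl member's transition state has the s-cis shape: the oxygen of the carbonyl group on C8 stands on the same side of its bond to C8 as the double bond C3-C8.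

Where does each reaction end? I go to the ring products. The chloro member shows a reaction energy of -45.8 kcal/mol in electronic energy between the separate, relaxed molecules of the two sides at ωB97M-V/def2-TZVP//B3LYP-D3(BJ)/def2-SVP in the gas phase for the chloro member. The formyl member comes to a reaction energy of -46.8 kcal/mol in electronic energy between the separate, relaxed molecules of the two sides at ωB97M-V/def2-TZVP//B3LYP-D3(BJ)/def2-SVP in the gas phase for the formyl member.

Charge is what remains. I go through the three ring atoms in turn. C4 is the atom that brings the two fluorines. The charge on C4 at the transition state of the chloro member, 0.30 e, is more negative than that at the transition state of the formyl member, 0.36 e. C8 carries the group that was changed. The charge on C8 at the transition state of the formyl member, -0.22 e, is more negative than that at the transition state of the chloro member, -0.12 e. C3 carries the two methyl groups. The charge on C3 at the transition state of the chloro member, 0.07 e, is more negative than that at the transition state of the formyl member, 0.13 e. Does the charge on C3 go along with the barrier here?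

In this pair the lower barrier in electronic energy above the separated molecules at ωB97M-V/def2-TZVP//B3LYP-D3(BJ)/def2-SVP in the gas phase goes with the more positive charge on C3 at the transition state.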